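The isopropoxy member: `CC(C)O/[CH:5]=[CH:3]\[CH2:1][O:2][C:4]#[N:9]>>CC(C)O[C@@H:5]([CH:3]=[CH2:1])[N:9]=[C:4]=[O:2]`. The 3-cyanophenyl member: `N#Cc1cccc(/[CH:5]=[CH:3]\[CH2:1][O:2][C:4]#[N:9])c1>>N#Cc1cccc([C@H:5]([N:9]=[C:4]=[O:2])[CH:3]=[CH2:1])c1`. Taken from left to right as drawn, the one reaction is a [3,3]-sigmatropic rearrangement of an allylic cyanate or thiocyanate to an isocyanate or isothiocyanate and so is the other.

Both the isopropoxy member and the 3-cyanophenyl member contain one chain of six labelled atoms, N9, C4, O2, C1, C3 and C5, and show the same bond changes. On the left-hand side of each reaction stands an allylic cyanate: the methylene carbon C1 carries O2, O2 carries the cyano carbon C4, C4 is triply bonded to N9, and C3 and C5 share the double bond of the allyl unit. On the right-hand side stands an isocyanate, with N9, C4 and O2 forming the isocyanate group, attached through N9 to C5. The right-hand side has the new bond N9-C5, and the bond O2-C1 is gone. C4-O2 rises to a double bond, and N9-C4 is drawn double in place of triple. C1-C3 rises to a double bond, and C3-C5 drops to a single bond. The one changed group is the substituent on C5: isopropoxy, joined through its oxygen, in the one member, and 3-cyanophenyl, joined through a ring carbon, in the other, with its cyano group in the meta position of the ring. On both sides the group sits directly on C5, an atom whose bonds change; on the right-hand side C5 is a stereocentre bearing N9, C3, hydrogen and the group.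

The four numbers rest on the structures optimised at B3LYP-D3(BJ)/def2-SVP; neither the kind of energy nor the medium changes: each number is an electronic reaction energy in the gas phase; both reaction energies are defined alike: the difference between the reactant and the product, each at its lowest located minimum, with the left-hand side subtracted; which member has the lower, that is the more negative, reaction energy is said only for differences above 1.0 kcal/mol. The reaction energies at B3LYP-D3(BJ)/def2-SVP are -25.0 kcal/mol (the isopropoxy member) and -27.8 kcal/mol (the 3-cyanophenyl member); the 3-cyanophenyl member's reaction energy is the lower of the two, by 2.8 kcal/mol. For the reaction energy at ωB97M-V/def2-TZVP the calculation returns -23.0 kcal/mol for the isopropoxy member and -25.3 kcal/mol for the 3-cyanophenyl member: a difference of 2.3 kcal/mol, and the 3-cyanophenyl member lies lower. The 3-cyanophenyl member's reaction energy less the isopropoxy member's equals the energy of an exchange on paper, in which the 3-cyanophenyl member's reaction runs forwards and the isopropoxy member's backwards. On going from B3LYP-D3(BJ)/def2-SVP to ωB97M-V/def2-TZVP the reaction energy of the isopropoxy member shifts by +2.0 kcal/mol, the one of the 3-cyanophenyl member by +2.5 kcal/mol; with its sign, the difference is -2.8 kcal/mol before and -2.3 kcal/mol after the change, 0.5 kcal/mol apart. The count for this class covers 206 pairs built from 148 reactions: the median shift of a reaction energy is 4.2 kcal/mol in size, the median change of a difference 0.5 kcal/mol; eight in ten differences change by 1.3 kcal/mol or less; ranking is possible at B3LYP-D3(BJ)/def2-SVP for 152 pairs: at ωB97M-V/def2-TZVP the ranking comes out the same in 146, opposite in none, too close to call in 6; this pair was itself counted. In the case of one more pair from this class, carry the difference at B3LYP-D3(BJ)/def2-SVP over unchanged; eight times out of ten the difference at ωB97M-V/def2-TZVP lies within 1.3 kcal/mol of that; in 146 of the 152 ranked pairs the lower member stays the same; the 0.5 kcal/mol of a difference compares with 4.2 kcal/mol for a reaction energy on its own: at least double; the counts compare one setting with the other and give no verdict on either level. In this pair the difference changes by 0.5 kcal/mol, within the rule's 1.3 kcal/mol; and the 3-cyanophenyl member keeps the lower reaction energy from B3LYP-D3(BJ)/def2-SVP to ωB97M-V/def2-TZVP.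

How often such an estimate holds was counted on some computed cases of the class; for further cases it may hold less often.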